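Start with which groups sit on the reacting atoms in this drawing: `FC(F)(F)c1cccc([C:9]#[N+:3][CH-:2][C:7](C(F)(F)F)=[O:5])c1>>FC(F)(F)c1cccc(-[c:9]2[o:5][c:7](C(F)(F)F)[cH:2][n:3]2)c1`. The step drawn here, read from left to right, is a ring closure of a C-acyl nitrile ylide to an oxazole.

The reactant, `[O:5]=[C:7]([CH-:2][N+:3]#[C:9]c1cccc(C(F)(F)F)c1)C(F)(F)F`, is an open chain that runs C9, N3, C2, C7, O5. C9 carries a benzene ring, and that ring bears a trifluoromethyl group meta to C9. C9 is joined to N3 by a triple bond, and N3 carries the formal positive charge. N3 is bonded to C2, a carbon that bears one hydrogen and the formal negative charge. C2 is bonded to C7, the carbon of a ketone group. C7 bears a second trifluoromethyl group and is double-bonded to O5.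

C9 and O5 are the two ends of this chain, and they are the atoms that join: the C9-O5 bond forms, and it is the one new bond between atoms that were apart in the reactant. In the same step the C9-N3 bond drops to a double bond, the C7-O5 bond drops to a single bond, and the C2-C7 bond rises to a double bond. The product, `FC(F)(F)c1cccc(-[c:9]2[n:3][cH:2][c:7](C(F)(F)F)[o:5]2)c1`, is an uncharged oxazole with a new five-membered ring made of C9, O5, C7, C2 and N3; in it C9 bears the benzene ring, C7 the trifluoromethyl group, and C2 its one hydrogen.

In this class one molecule passes through the saddle point; its barriers here are measured from the reactant at its lowest located minimum, at B3LYP-D3(BJ)/def2-SVP, on that level's own geometries and harmonic frequencies, the gas ideal at 1 atm, 298.15 K. To reach a free energy of activation the electronic barrier is corrected for zero-point energy, for thermal enthalpy and, through minus the temperature times its change, for entropy. In free energy the barrier of this step reads 2.8 kcal/mol, in electronic energy 1.3 kcal/mol: they differ by the correction, +1.5 kcal/mol. Four in five corrections among 54 counted steps of this class fall between 0.0 kcal/mol and +1.6 kcal/mol; the median is +0.9 kcal/mol; the step told here lies inside that range. The electronic barrier of a further step, raised by 0.9 kcal/mol, estimates the barrier in free energy; the margin, 0.9 kcal/mol, was enough for at least four in five counted steps. This step's own sum, 2.2 kcal/mol, misses the computed 2.8 kcal/mol by 0.6 kcal/mol: inside the margin.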